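In `N[C:7](N)(O)[CH2:8][OH:9]>>N[CH:7](N)O.[O:9]=[CH2:8]`, two amino groups and a hydroxyl group sit on C7, and the neighbouring carbon C8 is a methylene carbon bearing a further hydroxyl group, O9 with its hydrogen H9. A carbon-hydrogen bond forms, a carbon-carbon bond breaks, a hydrogen-oxygen bond breaks and a carbon-oxygen single bond becomes a double bond: this pattern the step shares with the other members of its class, steps that start from one molecule, all from two public data sets, all recomputed at one level. The sorting looks at the changing bonds and at which of them share an atom, at nothing beyond in the molecule; the members hold up to 10 non-hydrogen atoms.

The reactant is one molecule of six non-hydrogen atoms: two carbons, two nitrogens and two oxygens, all joined by single bonds as drawn. Every species in the reaction is drawn as neutral. C7 carries four non-hydrogen neighbours, namely its two nitrogens, its oxygen and C8. Among the four reacting atoms, H9 is the one that changes its partner: the O9-H9 bond breaks and the C7-H9 bond forms. In the same step the C7-C8 bond breaks, which divides the two-carbon chain into two molecules, and C8-O9 rises to a double bond. At the saddle point C7, C8, O9 and H9 form a ring of four atoms. One product is diaminomethanol, in which C7 now bears the former H9 in the place of C8, next to its two amino groups and its hydroxyl group. The other product is formaldehyde, in which C8 and O9 share the new double bond.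

One level throughout, B3LYP-D3(BJ)/def2-SVP, geometries and harmonic frequencies included; 298.15 K, an ideal gas at 1 atm; in this class one molecule passes through the saddle point; each barrier is taken from the minimum at the reactant end of the path. Three terms lead from the electronic barrier to the free energy of activation: zero-point energy, thermal enthalpy, and minus the temperature times the entropy, each as a change. In free energy the barrier of this step reads 91.0 kcal/mol, in electronic energy 97.3 kcal/mol: they differ by the correction, -6.3 kcal/mol. Taken alone the entropy term amounts to -1.2 kcal/mol; with one molecule, translation is kept and rotation nearly so, and what changes is vibration. Among 191 steps of this class the correction runs from -6.4 kcal/mol to -3.9 kcal/mol in four cases of five, with -5.2 kcal/mol as its median; the step told here lies inside that range. On a further step of the class take 5.2 kcal/mol off the electronic barrier and keep a margin of 1.3 kcal/mol: that held in at least four of five counted steps. Here: 92.1 kcal/mol with the median correction, 91.0 kcal/mol by the calculation: 1.1 kcal/mol apart, inside the margin.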